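The forecaster reasoned that the amino nitrogen on the quaternary carbon would swing onto the nitrile carbon within a small ring of reacting atoms. The structures themselves can be set down plainly. The reactant is `C[C:5](C)([NH2:1])[C@H:2](N)[C:8]#N`. In it C5 bears two methyl groups and the amino nitrogen N1, and C5 is bonded to C2. C2 bears a second amino group, one hydrogen and the cyano carbon C8. The products are `C[C:5](C)=[CH:2]N` and `N#[C:8][NH2:1]`. Between reactant and products N1-C8 forms. C2-C8 breaks, and C5-N1 breaks. C5-C2 rises to a double bond. In one product N1 sits on the cyano carbon; in the other the amino group on C2 stands at one terminus of the new double bond and the two methyl groups at the other.

The forecaster argued that a cyclic shift of four electrons in so small a ring could not achieve good orbital overlap, and that such a step should therefore carry a large barrier. It reasoned that the nitrile carbon would be a fair electrophile for the incoming nitrogen. The amino group on C2 was expected to stabilise the developing double bond and any positive character at C2 as the bond to the cyano carbon stretched. The two methyl groups on C5 were expected to ease the departure of N1 by stabilising positive character at C5. The forecaster concluded that these helps would keep the barrier from being prohibitive, while it saw nothing that would bring the stabilisation of a six-centre process. On the position of the saddle point, the forecaster reasoned that two sigma bonds would be exchanged for one sigma bond and one pi bond. It judged that the transition state should therefore be central. Both breaking bonds were expected to be stretched well beyond their normal lengths, and the carbon-carbon bond was guessed to be the longer of the two.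

The energies are electronic energies at B3LYP-D3/TZVP in the gas phase, each side as the set optimised it, each molecule on its own: the energies and the saddle point come from the RGD1 data set, which assigned the saddle point to this reaction with a trained classifier and reports no path followed from it at a DFT level. Ours are the bond orders (Wiberg, IAO basis) and the IAO charges, at B3LYP-D3(BJ)/def2-SVP on the set's geometries.

At the saddle point the reacting atoms C5, N1, C8 and C2 form a ring of four atoms. The geometry comes before the energies. The optimised saddle point has C2-C8 measuring 1.63 Å at the transition state. On this carbon-carbon distance, the forecast of 2.15 Å for C2-C8 came out 0.52 Å too long. The other breaking bond appears in the same structure as C5-N1 measuring 2.09 Å. The forecast of 2.05 Å for C5-N1 came out 0.04 Å too short, which counts as a hit. The forming bond closes the ring, with N1-C8 measuring 1.50 Å.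

The bond orders describe the same picture in another measure. For the two breaking bonds, the bond order of C5-N1 at the transition state, 0.42, is smaller than that of C2-C8, 0.75. The forming bond appears as N1-C8 with a bond order of 0.86 at the transition state, and the bond that becomes the double bond as C5-C2 with a bond order of 1.08. Each bond's share of its change between reactant and products can be given as well: N1-C8 has made 70% of its change in bond order, and C5-N1 has made 59% of its change in bond order. For the carbon-carbon bond, C2-C8 has made 26% of its change in bond order. Two comparisons are settled by these shares: at the transition state, C2-C8 is less advanced than N1-C8, and at the transition state, C5-N1 is further along than C2-C8. The spread among the three is condensed into a synchronicity of 0.75 at the transition state. As a mean, on average the three forming and breaking bonds stand at 52% of their change in bond order at the transition state. As to where the saddle point lies between the two sides, the blind forecast that the transition state would be central holds: this is a central transition state.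

The energies come next. The two products against the reactant give a reaction energy that comes to 18.8 kcal/mol. For the back reaction the calculation finds a reverse barrier of 50.8 kcal/mol above the separate products. In the forward direction the computed result is a 69.6 kcal/mol barrier above the reactant. For this height, the blind forecast of 58.0 kcal/mol for the barrier came out 11.6 kcal/mol too low.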